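How do I think through this step, `O=C([C@@H](NC(=O)c1ccc(cc1)-[c:10]1[n:3][n:2][c:1](C)[n:8][n:5]1)CCC(=O)NCCS)O.[C@@H]12C[C@@H](CC1)[CH:7]=[CH:6]2>>c1cc(ccc1C(=O)N[C@@H](CCC(NCCS)=O)C(O)=O)[C@@:10]12[N:5]=[N:8][C@@:1]([C@@H:6]3[C@@H]4C[C@H]([C@H:7]13)CC4)([N:2]=[N:3]2)C`?

How high is the barrier to joining C10 to C7 and C1 to C6 in the same step? Let us begin with the drawings. In kind, the step is a cycloaddition of an alkene to a tetrazine, as far as the bicycle that still holds nitrogen. The substrate holds a six-membered ring of two carbons and four nitrogens. C1 carries a methyl group, and C10 carries a benzene ring with an amide side chain, so the two ring carbons bear different groups. The norbornene offers C7 and C6, joined by its double bond, and each of these carbons carries one hydrogen.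

Now read the changes off the drawings. C10-C7 forms, and C1-C6 forms. C7-C6 becomes single. N2-N3 and N5-N8 each rise to a double bond. In the product, C1 and C10 each hold four single bonds.

That leaves some open questions. With unlike groups on C1 and C10, which new bond is the shorter at the saddle point? What bond orders do the new contacts carry there? Which partner gives up electrons? And how does the energy of the product compare? OrbMol v2 (a neural network potential) gave both geometries and energies. The potential was fitted to ωB97M-V/def2-TZVPD. Energies and geometries both carry a correction from a small network taught on related steps at the potential's target DFT level.

Look at the transition state. C10-C7 at the transition state, 2.20 Å, is longer than C1-C6, 2.14 Å. For scale, the calculation gives C10-C7 of length 1.56 Å at the end of the path and a C1-C6 distance of 1.55 Å at the product end of the path.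

Now the bonding: GFN2-xTB supplied the Wiberg bond orders and the charges. Between the partners we find a bond order of 0.26 for C10-C7 in the transition state and a bond order of 0.30 for C1-C6. Within the norbornene we find a bond order of 1.52 for C7-C6. Within the ring of the substrate we find a bond order of 1.51 for N2-N3 and a bond order of 1.56 for N5-N8. As for electrons, the norbornene has given up electron density at the saddle point, and the substrate has taken up electron density at the transition state.

Last come the energies. The measure is gas-phase electronic energy, from the separated molecules. The climb to the saddle point comes out as a 7.6 kcal/mol barrier. The product side comes with a -30.0 kcal/mol reaction energy, between the separated, relaxed molecules of both sides. A single initial conformer underlies the barrier.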